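The forecaster thought of a carbene adding across a triple bond. I take that thought and walk on from it. Partner A is `[Cl:3][C:8][Cl:9]`, which bears Cl3, C8 and Cl9, and partner B is `C[Si](C)(C)[C:6]#[C:4]S(C)(=O)=O`, which bears C4 and C6. I read the drawings. C8 carries the two chlorine atoms and nothing else. C6 carries the trimethylsilyl group. C4 carries the methylsulfonyl group. The product holds a three-membered ring. C8-C6 and C8-C4 are its new bonds, and C6 and C4 share a double bond there.

Now I follow the forecast step by step. The forecaster pictured an electrophilic carbene with an empty orbital on C8. It reasoned that the pi electrons of the alkyne would flow into that orbital. It expected a tilted approach and unequal progress of the two new bonds. Which end should lead? The forecaster argued that the methylsulfonyl group would pull pi density away from C4, but it mistook the polarity, since such a group draws pi density mainly from the far carbon, C6. From its mistaken premise it expected the occupied pi orbital to carry its larger coefficient on C6. It thought the trimethylsilyl group would be a weak donor. It reasoned that silicon would support positive charge on the carbon next to C6. Bond making at C6 should leave that charge on C4, where silicon could help. So C8-C6 should be the shorter bond at the saddle point, and C8-C4 should be the longer one.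

Then the height of the climb. The forecaster reasoned that the methylsulfonyl group would deactivate the alkyne. That should put the barrier above the one for a plain alkyne. It judged these carbene additions easy by nature, and it expected a strongly exothermic step. The forecaster concluded that the transition state would be early, with both forming bonds still long.

I go to the optimised saddle point. The path runs in one stage. I start at the silyl end of the triple bond, where the calculation has C8-C6 at 2.07 Å at the transition state. The forecast of 2.25 Å for C8-C6 is 0.18 Å longer than the calculated value. I move to the sulfonyl end, which stands with C8-C4 at 2.62 Å. The forecast of 2.60 Å for C8-C4 is 0.02 Å shorter than the calculated value and counts as a hit. For scale, I set beside them C8-C6 at 1.48 Å at the product end of the path and C8-C4 at 1.45 Å.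

How far have the bonds come? The charges are IAO charges and the bond orders are of Wiberg's kind, in the IAO basis, at B3LYP-D3(BJ)/def2-SVP. The forming bonds carry a C8-C6 bond order of 0.37 at the transition state and a C8-C4 bond order of 0.26. The bonds already present carry a C6-C4 bond order of 2.47, a Cl3-C8 bond order of 1.24 and a C8-Cl9 bond order of 1.14. C8-C6 stands at 37% of its change in bond order, and C8-C4 stands at 24% of its change in bond order. The two forming bonds have made 30% of their change in bond order on average. The blind forecast that the transition state would be early holds: the saddle point is early.

Then I follow the charge. Partner A has taken up 0.10 e of charge at the transition state, and partner B has given up 0.10 e of charge at the transition state. Two orbital pairings are on offer. The gap from the HOMO of partner A to the LUMO of partner B at B3LYP-D3(BJ)/def2-SVP, 6.1 eV, is larger than the gap from the HOMO of partner B to the LUMO of partner A at B3LYP-D3(BJ)/def2-SVP, 4.3 eV.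

Now I need energies. Unless something else is named, an energy here is an electronic energy at ωB97X-D/def2-SVP on geometries from B3LYP-D3(BJ)/def2-SVP in the gas phase, and a barrier is counted from the separated molecules. The whole step comes to a reaction energy of -76.7 kcal/mol in electronic energy between the separate, relaxed molecules of the two sides at ωB97X-D/def2-SVP//B3LYP-D3(BJ)/def2-SVP in the gas phase. Next, the cost of reaching the saddle point. The bill opens with 0.4 kcal/mol of electronic energy to distort partner A into its transition-state shape at B3LYP-D3(BJ)/def2-SVP in the gas phase. It goes on with 2.8 kcal/mol of electronic energy to distort partner B into its transition-state shape at B3LYP-D3(BJ)/def2-SVP in the gas phase. Against those stands an electronic interaction energy of -10.0 kcal/mol between the two distorted partners at the transition state at B3LYP-D3(BJ)/def2-SVP in the gas phase. The 0.4 kcal/mol of electronic energy to distort partner A, the 2.8 kcal/mol of electronic energy to distort partner B and the electronic interaction energy of -10.0 kcal/mol between them add up to the barrier of -6.8 kcal/mol in electronic energy above the separated molecules at B3LYP-D3(BJ)/def2-SVP in the gas phase. One more number remains for the climb. It comes out as a 0.1 kcal/mol barrier in electronic energy above the separated molecules at ωB97X-D/def2-SVP//B3LYP-D3(BJ)/def2-SVP in the gas phase. The blind forecast of 12.0 kcal/mol for the barrier in electronic energy above the separated molecules at ωB97X-D/def2-SVP//B3LYP-D3(BJ)/def2-SVP in the gas phase lies 11.9 kcal/mol over the calculated value. For steps of this kind the more reliable ωB97M-V/def2-TZVP puts the reaction energy about 10 kcal/mol higher than ωB97X-D/def2-SVP does, which would make it about -67 kcal/mol for this step.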